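Six atoms carry every change in `O=[N+]([O-])/[CH:1]=[CH:3]\[CH2:5][O:4][CH:6]=[CH2:2]`: C1, C3, C5, O4, C6 and C2. In the reactant they form an open chain, with the nitro group on C1 and the methylene end C2 at the other terminus. When the two termini meet, the chain closes into a ring of six atoms at the transition state, and its shape is a chair.

What does the drawn reaction ask of each bond? C2-C1 forms and O4-C5 breaks. C6-O4 rises to a double bond, which gives the aldehyde of `O=[N+]([O-])[C@H:1]([CH2:2][CH:6]=[O:4])[CH:3]=[CH2:5]`. C5-C3 rises to a double bond as well, leaving a vinyl group on C1. C2-C6 drops to a single bond. C3-C1 drops to a single bond too.

How high is the saddle point of this step, and from where is the height counted? A convention comes ahead of any value: barriers are counted from the reactant at its lowest located minimum; unless something else is named they are given in electronic energy, in the gas phase, at ωB97M-V/def2-TZVP//B3LYP-D3(BJ)/def2-SVP.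

What height belongs to that convention? For this chair the result is a barrier of 35.0 kcal/mol in electronic energy above the reactant at its lowest located minimum at ωB97M-V/def2-TZVP//B3LYP-D3(BJ)/def2-SVP in the gas phase.

What do the other levels give on the same geometries? Side by side, the barrier in electronic energy above the reactant at its lowest located minimum in the gas phase, always with the saddle point and the minima on both sides as optimised at B3LYP-D3(BJ)/def2-SVP, comes to 29.3 kcal/mol at B3LYP-D3(BJ)/def2-SVP, 35.5 kcal/mol at M06-2X/def2-TZVP, 36.0 kcal/mol at ωB97X-D/def2-SVP and 35.0 kcal/mol at ωB97M-V/def2-TZVP.

How does each single-point value stand against the geometry's own level? For one functional, set against B3LYP-D3(BJ)/def2-SVP, M06-2X/def2-TZVP//B3LYP-D3(BJ)/def2-SVP raises the barrier, counted from the reactant at its lowest located minimum, by 6.2 kcal/mol, both in electronic energy in the gas phase. For the next, set against B3LYP-D3(BJ)/def2-SVP, ωB97X-D/def2-SVP//B3LYP-D3(BJ)/def2-SVP raises the barrier, counted from the reactant at its lowest located minimum, by 6.7 kcal/mol, both in electronic energy in the gas phase.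

What does a surrounding medium do to the number? In the calculation, going from the gas phase to a conductor-like polarizable continuum model of toluene at B3LYP-D3(BJ)/def2-SVP, in electronic energy, moves the barrier, counted from the reactant at its lowest located minimum, by 0.1 kcal/mol, which counts as about the same. Next to that, going from the gas phase to the SMD (solvation model based on density) continuum model of toluene at B3LYP-D3(BJ)/def2-SVP, in electronic energy, moves the barrier, counted from the reactant at its lowest located minimum, by 0.2 kcal/mol, which counts as about the same.

And a second solvent? Here going from the gas phase to a conductor-like polarizable continuum model of acetonitrile at B3LYP-D3(BJ)/def2-SVP, in electronic energy, moves the barrier, counted from the reactant at its lowest located minimum, by 0.3 kcal/mol, which counts as about the same. Finally, going from the gas phase to the SMD (solvation model based on density) continuum model of acetonitrile at B3LYP-D3(BJ)/def2-SVP, in electronic energy, moves the barrier, counted from the reactant at its lowest located minimum, by 0.3 kcal/mol, which counts as about the same.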